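`COC[C:2]1([O:5][C:4](SC)=[S:3])CCC[CH2:1]1`

H1-S3 has to be made, and H1-C1 and C2-O5 have to be broken, in `COC[C:2]1([O:5][C:4](SC)=[S:3])CCC[CH2:1]1>>COC[C:2]1=[CH:1]CCC1.CS[C:4](=[O:5])[SH:3]`. As drawn, from left to right, this step is a Chugaev elimination.

What does the reactant carry at these atoms? In `COC[C:2]1([O:5][C:4](=[S:3])SC)CCC[CH2:1]1` a saturated five-membered carbon ring bears a methoxymethyl group and O5 on C2. O5 links C2 to C4, and C4 bears a methylthio group and a double bond to S3. C1 is the ring methylene bonded to C2, and H1 is one of its two hydrogens.

Which atoms take part in the transfer of H1? H1 passes from C1 to S3, and at the saddle point H1, C1, C2, O5, C4 and S3 form a ring of six atoms.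

What is new in the products? C1-C2 rises to a double bond in `COC[C:2]1=[CH:1]CCC1`, a cyclopentene with the methoxymethyl group on C2 and one hydrogen on C1. In `CS[C:4](=[O:5])[SH:3]`, O5-C4 rises to a double bond, C4-S3 drops to a single bond, and S3 now bears the former H1.

How high is the barrier, and how does it stand among its class?

Both barriers are electronic energies in the gas phase, counted from the reactant at its lowest located minimum, on geometries from B3LYP-D3(BJ)/def2-SVP. From M06-2X/def2-TZVP to ωB97M-V/def2-TZVP this step's barrier goes from 36.1 kcal/mol to 34.2 kcal/mol: by -1.9 kcal/mol. In its class the 224 steps computed alike have a median move of -1.6 kcal/mol; eight of ten of those steps lie between -2.0 kcal/mol and -1.1 kcal/mol: this step lies inside that span. For a next step computed alike, put the ωB97M-V/def2-TZVP barrier at the M06-2X/def2-TZVP barrier plus the class's median, allowance 0.5 kcal/mol: the sum lay that near in eight of ten or more of the steps counted. This step's own barriers, 36.1 kcal/mol at M06-2X/def2-TZVP and 34.2 kcal/mol at ωB97M-V/def2-TZVP, differ by 1.9 kcal/mol; the median puts the sum at 34.5 kcal/mol, a distance of 0.3 kcal/mol: within the allowance. This step is one of the 224 steps counted.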